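The bonds to be made and broken carry their atom labels in the reaction as drawn: `[F:9][C:7][F:1].CC(C)(C)[C:6]#[C:3]c1ccccc1>>CC(C)(C)[C:6]1=[C:3](c2ccccc2)[C@@:7]1([F:9])[F:1]`. The step drawn here, read from left to right, is an addition of a singlet carbene to an alkyne (a cyclopropene forms).

C7-C6 and C7-C3 are the two bonds to make, and both start from the same atom, C7. Nothing is drawn as breaking outright. C6-C3 drops from a triple to a double bond, so that pair of carbons stays joined throughout.

One reactant, `[F:9][C:7][F:1]`, is difluorocarbene, a neutral molecule of three atoms. Its carbon, C7, carries F9 and F1 and nothing else, which leaves it with two bonds as drawn. The other reactant, `CC(C)(C)[C:6]#[C:3]c1ccccc1`, is an alkyne with a substituent at each end. C6 carries a tert-butyl group, a carbon bearing three methyl groups. C3 carries a phenyl ring, attached through one of its six carbons. Neither alkyne carbon bears a hydrogen, and the two ends carry different groups, yet C7 has to bond to both of them. The tert-butyl group and the phenyl ring take part in none of the drawn bond changes. The two carbon-fluorine bonds are drawn single on both sides of the arrow.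

The product, `CC(C)(C)[C:6]1=[C:3](c2ccccc2)[C:7]1([F:9])[F:1]`, holds one new three-membered ring, made of C7, C6 and C3. C7 now has four bonds, to F9, F1, C6 and C3, while C6 and C3 share a double bond inside the ring and still carry the tert-butyl group and the phenyl ring.

Barriers from the complex of the two partners, in electronic energy, in the gas phase, on geometries optimised at B3LYP-D3(BJ)/def2-SVP. At B3LYP-D3(BJ)/def2-SVP the saddle point lies 2.0 kcal/mol below the separated molecules and above the complex to which they first bind, 6.4 kcal/mol below them: the barriers here count from that complex. Keep basis-set superposition in mind: with a double-zeta basis, partners that sit close use each other's basis functions, so the complex and the saddle point both come out a few kcal/mol too low relative to the separated molecules. +3.2 kcal/mol: by so much this step's barrier moves from B3LYP-D3(BJ)/def2-SVP, 4.4 kcal/mol, to ωB97M-V/def2-TZVP, 7.6 kcal/mol. In its class, 111 steps computed alike, the same change comes to +3.5 kcal/mol in the median and to between +2.4 kcal/mol and +5.5 kcal/mol in eight of ten: this step lies inside that span. In eight of ten or more of these steps the class's median, added to the barrier at B3LYP-D3(BJ)/def2-SVP, gave the barrier at ωB97M-V/def2-TZVP to within 2.0 kcal/mol: on a next step of the class computed alike allow for that much. For this step too the sum came within the allowance: 7.9 kcal/mol, 0.3 kcal/mol from its barrier at ωB97M-V/def2-TZVP; with nothing added the two barriers lie 3.2 kcal/mol apart; this step is one of the 111 steps counted.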